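`CC(C)[C:2]([CH:5]=[CH2:3])=[O:8].C1[CH:9]=[CH:1]1>>CC(C)[C:2]1=[CH:5][CH2:3][C@H:9]2C[C@H:1]2[O:8]1`

`C=C[C:2]([CH:5]=[CH2:3])=[O:8].C1[CH:9]=[CH:1]1>>C=C[C:2]1=[CH:5][CH2:3][C@@H:9]2C[C@@H:1]2[O:8]1`

The pair shown is made of two reactions of a single class: each time, from left to right as drawn, a hetero-Diels-Alder reaction of a heterodiene with an alkene.

The isopropyl member and the vinyl member share one left-hand partner, cyclopropene, `C1[CH:9]=[CH:1]1`, whose ring double bond joins C9 and C1. The other left-hand partner is a ketone in each member, `CC(C)[C:2]([CH:5]=[CH2:3])=[O:8]` in the isopropyl member and `C=C[C:2]([CH:5]=[CH2:3])=[O:8]` in the vinyl member. In both ketones the carbonyl carbon C2 carries O8 and is bonded to C5, the inner carbon of a carbon-carbon double bond that ends in the methylene carbon C3. The right-hand side of each member is one molecule, with a six-membered ring of O8, C2, C5, C3, C9 and C1 fused at C9-C1 to the three-membered ring. Two bonds are new on that side: C3-C9 forms and O8-C1 forms. C3-C5 drops to a single bond, C2-O8 drops to a single bond, and C9-C1 drops to a single bond, while C5-C2 rises to a double bond. The one group that is changed stands on C2: isopropyl in the isopropyl member, vinyl in the vinyl member. On the left-hand side it is attached to the carbonyl carbon C2. On the right-hand side it is attached to the same atom, now the ring carbon between O8 and C5. On both sides it sits directly on an atom whose bonds change.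

For both members the reaction energy is taken between the separate, relaxed molecules of the two sides, right-hand side less left-hand side; neither the kind of energy nor the level changes: each number is an electronic reaction energy at B3LYP-D3(BJ)/def2-SVP; which member has the lower, that is the more negative, reaction energy is said only for differences above 1.0 kcal/mol; the four numbers rest on the structures optimised in the gas phase.

In the gas phase, -56.5 kcal/mol is computed as the reaction energy of the isopropyl member, -58.7 kcal/mol as that of the vinyl member: a difference of 2.2 kcal/mol, and the vinyl member lies lower.

Taken in a conductor-like polarizable continuum model of toluene, the reaction energy is -54.7 kcal/mol in the isopropyl member's case and -57.1 kcal/mol in the vinyl member's; the two differ by 2.4 kcal/mol, with the vinyl member the lower.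

On paper, the vinyl member's reaction forwards and the isopropyl member's backwards add up to an exchange, whose energy is the vinyl member's reaction energy less the isopropyl member's.

The isopropyl member's reaction energy shifts by +1.8 kcal/mol between the gas phase and the conductor-like model of toluene; the vinyl member's shifts by +1.6 kcal/mol; the difference was -2.2 kcal/mol and becomes -2.4 kcal/mol: a change of 0.2 kcal/mol.

For 112 counted pairs from 141 reactions of the class, the median shift of a reaction energy is 1.4 kcal/mol in size, the median change of a difference 0.3 kcal/mol; eight in ten differences change by 0.7 kcal/mol or less; of 76 pairs with a lower member in the gas phase, that member is still the lower in the conductor-like model of toluene in 74, the other one in none, and the call is too close in 2; the pairs counted for the class include this pair.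

If a further pair from the class is to be judged, take the difference as it stands in the gas phase and use that value in the conductor-like model of toluene: eight pairs out of ten stay within 0.7 kcal/mol; in 74 of the 76 ranked pairs the lower member stays the same; single reaction energies are shifted at least twice as much, 1.4 kcal/mol against 0.3 kcal/mol in the median; agreement between the two settings is counted; the accuracy of the continuum model is a separate matter.

Held against that rule, this pair's difference changes by 0.2 kcal/mol, within the rule's 0.7 kcal/mol; the ranking is the same both times: the vinyl member lies lower in the gas phase and in the conductor-like model of toluene.

How often such an estimate holds was counted on some computed cases of the class; for further cases it may hold less often.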